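`COc1ccc([C:7]([O:4][CH2:2][CH:3]=[CH2:9])=[CH2:6])cc1`

I begin with what sits on the reacting atoms. C7 carries a benzene ring with a methoxy group at the para position. C7 also carries O4 and the methylene end C6. O4 leads on to the allyl chain C2, C3, C9, and that chain bears no other group. The step as drawn is `COc1ccc([C:7]([O:4][CH2:2][CH:3]=[CH2:9])=[CH2:6])cc1>>COc1ccc([C:7](=[O:4])[CH2:6][CH2:9][CH:3]=[CH2:2])cc1`.

I read off the changes. C6-C9 forms. O4-C2 breaks. C7-O4 rises to a double bond, and C6-C7 drops to a single bond. C2-C3 rises to a double bond, and C3-C9 drops to a single bond. As drawn, from left to right, this step is a Claisen-type [3,3]-sigmatropic rearrangement of an allyl vinyl or allyl aryl ether, sulfide or amine. At the transition state the reacting atoms form a ring of six atoms, and its shape is a boat.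

Next I set down the forecast made from the structures alone. The forecaster assumed a parent-like barrier as its base. The forecaster reasoned that the aryl group on C7 would lower that barrier slightly. The forecaster judged that the boat would push it upward. The forecaster reasoned that O4-C2 was weak and would change ahead of C6-C9. The transition state should be central, with breaking and forming both partly advanced. The path should run in one stage, with no intermediate.

Now I turn to the calculation. I fix my terms. What follows is electronic energy at B3LYP-D3(BJ)/def2-SVP in the gas phase, with each barrier counted from the minimum at the reactant end of the path, wherever nothing else is named. Also, by bond order is meant the Wiberg bond order in the IAO basis.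

Where does the transition state lie? The transition state comes at 41% of the stretch of the path in which the bonds change. The blind forecast that the transition state would be central holds: the two forming and breaking bonds have made 42% of their change in bond order at the transition state, on average: by that measure (under 40% early, over 60% late) it is central; where it lies on the way, in per cent of the stretch, is another measure.

How high is the climb? One calculation puts it at a 32.8 kcal/mol barrier above the minimum at the reactant end of the path, in electronic energy at ωB97M-V/def2-TZVP//B3LYP-D3(BJ)/def2-SVP in the gas phase. The path itself has a 27.3 kcal/mol barrier above the minimum at the reactant end of the path, in electronic energy at B3LYP-D3(BJ)/def2-SVP in the gas phase. The blind forecast of 30.0 kcal/mol for the barrier in electronic energy above the minimum at the reactant end of the path at B3LYP-D3(BJ)/def2-SVP in the gas phase proved 2.7 kcal/mol too high.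

Do the two bonds change together or one after the other? O4-C2 reaches half of its change at 38% of the stretch of the path in which the bonds change; C6-C9 reaches half of its change at 55% of that stretch. The blind forecast that O4-C2 would change before C6-C9 along the path has the numbers leaning its way: they put O4-C2 ahead, though not by enough on every measure for a firm call. On the shape of the path, the forecast that the path would run in one stage holds: along the path the bonds change in one stage.

Past the saddle point I keep my eye on C6-C9 and O4-C2. Once 51% of the stretch of the path in which the bonds change lies behind, the electronic energy at B3LYP-D3(BJ)/def2-SVP in the gas phase has come to 26.0 kcal/mol above the minimum at the reactant end of the path; C6-C9 measures 2.29 Å (bond order 0.44), O4-C2 measures 2.02 Å (0.30). I stay with the same pair, C6-C9 and O4-C2. Once 96% of that stretch lies behind, the energy has come to -2.9 kcal/mol; C6-C9 measures 1.69 Å (bond order 0.91), O4-C2 measures 2.40 Å (0.04).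

The point at 96% of that stretch is not the path's end: its energy stands 18.9 kcal/mol above the minimum at the product end of the path. The whole step comes to a reaction energy of -21.8 kcal/mol between the minima at the two ends of the path, in electronic energy at B3LYP-D3(BJ)/def2-SVP in the gas phase.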